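How high is the barrier of the step `O=[N+]([O-])[C@H]1C[C@H:3]2[CH:8]=[N:7][C@@H:5]1[N:6]=[N:1]2>>O=[N+]([O-])[C@H]1C[CH:3]=[CH:8][N:7]=[CH:5]1.[N:1]#[N:6]`, and where does it stand among the steps of its class? The step drawn here, read from left to right, is a retro-Diels-Alder loss of dinitrogen from the bicyclic adduct of an azine and an alkene. C3-N1 and N6-C5 are the two bonds that have to break, and no bond is drawn as forming. The reactant is a bicycle with two bridgehead carbons, C3 and C5, each bearing one hydrogen. Three bridges of two atoms join them. N1 and N6 form the first bridge, with a double bond between them, N1 on C3 and N6 on C5. C8 and N7 form the second, also doubly bonded, C8 on C3 and N7 on C5. The third bridge is a methylene group on C3 and, on C5, a carbon bearing one hydrogen and the nitro group. Any two bridges make a six-membered ring with the bridgeheads. In the step, C3-C8 rises to a double bond, N7-C8 drops to a single bond and C5-N7 rises to a double bond, while N1-N6 gains a third bond and leaves as dinitrogen. The product is a single six-membered ring: C3 and C8 are now alkene carbons, and C5 is joined by its new double bond to N7, the one ring nitrogen. Counted from the reactant at its lowest located minimum: electronic energies, gas phase, geometries from B3LYP-D3(BJ)/def2-SVP throughout. This step's barrier is 7.1 kcal/mol at B3LYP-D3(BJ)/def2-SVP and 10.8 kcal/mol at ωB97M-V/def2-TZVP: it moves by +3.7 kcal/mol. Its class, 376 steps computed alike, has a median of +3.3 kcal/mol for that change, with eight of ten from +2.8 kcal/mol to +3.8 kcal/mol: this step lies inside that span. The barrier at ωB97M-V/def2-TZVP of a next step computed alike is estimated by its barrier at B3LYP-D3(BJ)/def2-SVP with the class's median added, give or take 0.5 kcal/mol: it held in eight of ten or more of these steps. If nothing is added, this step's barrier at B3LYP-D3(BJ)/def2-SVP is 3.7 kcal/mol off the one at ωB97M-V/def2-TZVP; once the median is added the distance is 0.4 kcal/mol (the sum: 10.4 kcal/mol): within the allowance. This step is itself among the 376 steps counted.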